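`C[N+:6](C)([CH2-:9])[CH2:3][CH2:5]C(F)(F)F`

The bonds to be made and broken, H5-C9, H5-C5 and C3-N6, stand in the reaction as drawn: `C[N+:6](C)([CH2-:9])[CH2:3][CH2:5]C(F)(F)F>>C[N:6](C)[CH3:9].FC(F)(F)[CH:5]=[CH2:3]`. The step drawn here, read from left to right, is an alpha',beta elimination of a free ammonium ylide over five centres, the ylide carbon taking the beta hydrogen, giving an alkene and a tertiary amine. The reactant `[CH2-:9][N+:6](C)(C)[CH2:3][CH2:5]C(F)(F)F` is a neutral molecule with two formal charges: N6 carries the positive one and C9, a methylene carbon bonded to N6, carries the negative one. Besides C9, N6 bears two methyl groups and C3. C3 is a methylene carbon joining N6 to C5, and C5 bears H5, a second hydrogen and the trifluoromethyl group. The five reacting atoms are C9, N6, C3, C5 and H5. H5-C9 forms, H5-C5 breaks and C3-N6 breaks in the same step, while C5-C3 rises to a double bond. In the amine `C[N:6](C)[CH3:9]`, C9 is a neutral methyl carbon bearing three hydrogens and N6 is a neutral nitrogen with three methyl groups; in the alkene `[CH2:3]=[CH:5]C(F)(F)F`, C5 bears the trifluoromethyl group and one hydrogen, and C3 is a terminal methylene carbon. B3LYP-D3(BJ)/def2-SVP, gas phase, for energies, geometries and harmonic frequencies alike; in this class one molecule passes through the saddle point, and both barriers count from the reactant at its lowest located minimum. At absolute zero the vibrations still hold energy, the zero-point energy; its change up to the saddle point corrects the electronic barrier. In electronic energy the barrier is 2.4 kcal/mol, with zero-point energy 1.0 kcal/mol: this step's correction comes to -1.4 kcal/mol. With 35 of the class's steps counted the median correction is -3.2 kcal/mol; four in five range from -4.0 kcal/mol to -1.6 kcal/mol; the step told here lies over that range. The rule to carry over: electronic barrier less 3.2 kcal/mol gives the barrier with zero-point energy, within 1.6 kcal/mol for at least four in five counted steps. Tried on this step: 2.4 kcal/mol with 3.2 kcal/mol taken off comes to -0.8 kcal/mol; the calculation gives 1.0 kcal/mol: 1.8 kcal/mol off, outside the margin.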